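Let me start from the drawing: `C/[N:3]=[N+:5](\C)[N-:1]c1ccccc1F.Br[C:2]#[CH:9]>>C[N:3]1[N:5](C)[N:1](c2ccccc2F)[C:2](Br)=[CH:9]1`. I take the reacting atoms one at a time. N3 carries a methyl group. N5, in the middle of the three-nitrogen chain, carries the other methyl group and a formal positive charge. N1 carries a formal negative charge and a phenyl ring, and that ring has fluorine on the carbon next to the one bound to N1. On the other molecule, C2 carries bromine and C9 carries hydrogen. The ends of the chain are N3 and N1, and the two carbons are the ends of the triple bond. N3-C9 forms. N1-C2 forms. The product is a five-membered ring, and its drawing has no formal charges. N3-N5 drops to a single bond, and C2-C9 drops to a double bond. The step drawn here, read from left to right, is a 1,3-dipolar cycloaddition of an azimine to an alkyne.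

I take the saddle point of this step as optimised at B3LYP-D3(BJ)/def2-SVP, with the minima on both sides optimised at that same level. At the saddle point the reacting atoms form a ring of five atoms. Every other level is a single point on those structures. That leaves me with open questions. What does a move to M06-2X/def2-TZVP do to the barrier? What does a move to PBE0-D3(BJ)/def2-TZVP do to it? And how high is the barrier at each of the three levels?

Now I fix my convention: barriers are counted from the separated molecules; unless something else is named they are given in electronic energy, in the gas phase, at B3LYP-D3(BJ)/def2-SVP.

I take the shifts one at a time. As computed, in electronic energy in the gas phase, the change from B3LYP-D3(BJ)/def2-SVP to M06-2X/def2-TZVP//B3LYP-D3(BJ)/def2-SVP raises the barrier, counted from the separated molecules, by 6.7 kcal/mol. Next in line, in electronic energy in the gas phase, the change from B3LYP-D3(BJ)/def2-SVP to PBE0-D3(BJ)/def2-TZVP//B3LYP-D3(BJ)/def2-SVP raises the barrier, counted from the separated molecules, by 3.3 kcal/mol.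

I note both shifts and turn to the barriers themselves. For this saddle point, the barrier in electronic energy above the separated molecules in the gas phase, always with the saddle point and the minima on both sides as optimised at B3LYP-D3(BJ)/def2-SVP, comes to 10.2 kcal/mol at B3LYP-D3(BJ)/def2-SVP, 16.9 kcal/mol at M06-2X/def2-TZVP and 13.5 kcal/mol at PBE0-D3(BJ)/def2-TZVP.

Now the two ends of the step, the product side against the reactant side. The computed step carries a reaction energy of -59.3 kcal/mol in electronic energy between the separate, relaxed molecules of the two sides at B3LYP-D3(BJ)/def2-SVP in the gas phase. The next single point gives a reaction energy of -54.7 kcal/mol in electronic energy between the separate, relaxed molecules of the two sides at M06-2X/def2-TZVP//B3LYP-D3(BJ)/def2-SVP in the gas phase. The last one comes out as a reaction energy of -59.0 kcal/mol in electronic energy between the separate, relaxed molecules of the two sides at PBE0-D3(BJ)/def2-TZVP//B3LYP-D3(BJ)/def2-SVP in the gas phase.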